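Two bonds have to be made in `Cl[C:2]#[N+:1][N-:4]c1ccccc1.COCC[C:9]#[CH:6]>>COCC[c:9]1[c:2](Cl)[n:1][n:4](-c2ccccc2)[cH:6]1`: C2-C9 joins the carbon bearing chlorine to the internal alkyne carbon, and N4-C6 joins the phenyl-bearing nitrogen to the terminal alkyne carbon. No bond is drawn as breaking outright; C2-N1 and C9-C6, triple bonds in the two reactants, end up as bonds of the five-membered ring of the product, and N1-N4 stands in that ring as well. As drawn, from left to right, this step is a 1,3-dipolar cycloaddition of a nitrile imine to an alkyne. The chlorine stays on C2, the phenyl group on N4 and the methoxyethyl chain on C9, and C6 keeps its hydrogen.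

At the saddle point the reacting atoms C2, N1, N4, C6 and C9 form a ring of five atoms; this saddle point and the minima on both sides were optimised at B3LYP-D3(BJ)/def2-SVP in the gas phase. Every other level below is a single point on those geometries. Two questions are open. How high is the barrier at the geometry's own level, and what is the reaction energy? How far do these numbers differ from level to level?

Unless something else is named, an energy here is an electronic energy at B3LYP-D3(BJ)/def2-SVP in the gas phase and a barrier is counted from the separated molecules. For the step as drawn, the calculation finds a barrier of 3.3 kcal/mol above the separated molecules, in electronic energy at B3LYP-D3(BJ)/def2-SVP in the gas phase. The two sides stand apart by a reaction energy of -112.9 kcal/mol between the separate, relaxed molecules of the two sides, in electronic energy at B3LYP-D3(BJ)/def2-SVP in the gas phase.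

Which numbers belong to B3LYP/def2-SVP? On those geometries one obtains a barrier of 11.0 kcal/mol above the separated molecules, in electronic energy at B3LYP/def2-SVP//B3LYP-D3(BJ)/def2-SVP in the gas phase, and with it comes a reaction energy of -104.1 kcal/mol between the separate, relaxed molecules of the two sides, in electronic energy at B3LYP/def2-SVP//B3LYP-D3(BJ)/def2-SVP in the gas phase. In electronic energy in the gas phase, the change from B3LYP-D3(BJ)/def2-SVP to B3LYP/def2-SVP//B3LYP-D3(BJ)/def2-SVP raises the barrier, counted from the separated molecules, by 7.7 kcal/mol.

With a second basis set, the question returns for B3LYP/6-31G(d). Here the calculation has a barrier of 9.5 kcal/mol above the separated molecules, in electronic energy at B3LYP/6-31G(d)//B3LYP-D3(BJ)/def2-SVP in the gas phase, beside a reaction energy of -104.2 kcal/mol between the separate, relaxed molecules of the two sides, in electronic energy at B3LYP/6-31G(d)//B3LYP-D3(BJ)/def2-SVP in the gas phase. In electronic energy in the gas phase, the change from B3LYP-D3(BJ)/def2-SVP to B3LYP/6-31G(d)//B3LYP-D3(BJ)/def2-SVP raises the barrier, counted from the separated molecules, by 6.2 kcal/mol.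

The next level is M06-2X/6-31G(d). On the same geometries it comes to a barrier of 5.8 kcal/mol above the separated molecules, in electronic energy at M06-2X/6-31G(d)//B3LYP-D3(BJ)/def2-SVP in the gas phase, and the step has a reaction energy of -119.1 kcal/mol between the separate, relaxed molecules of the two sides, in electronic energy at M06-2X/6-31G(d)//B3LYP-D3(BJ)/def2-SVP in the gas phase. In electronic energy in the gas phase, the change from B3LYP-D3(BJ)/def2-SVP to M06-2X/6-31G(d)//B3LYP-D3(BJ)/def2-SVP raises the barrier, counted from the separated molecules, by 2.5 kcal/mol.

How do the two numbers stand at M06-2X/def2-TZVP? On those geometries the answer is a barrier of 9.3 kcal/mol above the separated molecules, in electronic energy at M06-2X/def2-TZVP//B3LYP-D3(BJ)/def2-SVP in the gas phase, and the two sides show a reaction energy of -110.6 kcal/mol between the separate, relaxed molecules of the two sides, in electronic energy at M06-2X/def2-TZVP//B3LYP-D3(BJ)/def2-SVP in the gas phase. In electronic energy in the gas phase, the change from B3LYP-D3(BJ)/def2-SVP to M06-2X/def2-TZVP//B3LYP-D3(BJ)/def2-SVP raises the barrier, counted from the separated molecules, by 6.0 kcal/mol.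

There remains ωB97X-D/6-311+G(d,p). The saddle point there lies at a barrier of 7.1 kcal/mol above the separated molecules, in electronic energy at ωB97X-D/6-311+G(d,p)//B3LYP-D3(BJ)/def2-SVP in the gas phase, and the step carries a reaction energy of -115.3 kcal/mol between the separate, relaxed molecules of the two sides, in electronic energy at ωB97X-D/6-311+G(d,p)//B3LYP-D3(BJ)/def2-SVP in the gas phase. In electronic energy in the gas phase, the change from B3LYP-D3(BJ)/def2-SVP to ωB97X-D/6-311+G(d,p)//B3LYP-D3(BJ)/def2-SVP raises the barrier, counted from the separated molecules, by 3.8 kcal/mol.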